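`FC(F)(F)[CH2:3]/[CH:5]=[CH:7]\[CH:10]=[CH:11]/[CH:6]=[CH2:9]>>FC(F)(F)/[CH:3]=[CH:5]/[CH:7]=[CH:10]\[CH:11]=[CH:6]/[CH3:9]`

`C1CC([CH2:3]/[CH:5]=[CH:7]\[CH:10]=[CH:11]/[CH:6]=[CH2:9])C1>>C1CC(/[CH:3]=[CH:5]/[CH:7]=[CH:10]\[CH:11]=[CH:6]/[CH3:9])C1`

The two reactions shown share their class: either one, taken from left to right as drawn, is a [1,7]-sigmatropic hydrogen shift.

The single change between the two structures is the group on C3: the trifluoromethyl member carries a trifluoromethyl group there, and the cyclobutyl member carries a cyclobutyl group. On the left-hand side of each reaction stands an open chain of seven carbons, running C3, C5, C7, C10, C11, C6, C9. C3 is a carbon that holds H3 and the group, and C9 is a methylene end. The right-hand side of each reaction is an isomer of that chain, with a methyl end at C9. The bond changes are told once here for both members. The C9-H3 bond forms and the C3-H3 bond is lost. C3-C5 rises to a double bond, C7-C10 rises to a double bond, and C11-C6 rises to a double bond. C5-C7 drops to a single bond, C10-C11 drops to a single bond, and C6-C9 drops to a single bond. On the left-hand side the group sits directly on C3, an atom whose bonds change, and this atom holds H3. On the right-hand side the group sits on C3 as well, at one end of the C3-C5 double bond, and the former H3 stands on C9 at the opposite end of the chain.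

Two reaction energies within 1.0 kcal/mol of each other are too close to call; otherwise the more negative one is named as the lower; right-hand side less left-hand side, taken between the reactant and the product, each at its lowest located minimum: that is either member's reaction energy; reactants and products keep the structures optimised at B3LYP-D3(BJ)/def2-SVP, at whichever level their energy is computed; gas phase and electronic energy are common to the four reaction energies.

At B3LYP/def2-SVP the trifluoromethyl member shows a reaction energy of -1.5 kcal/mol, the cyclobutyl member one of -4.7 kcal/mol: the cyclobutyl member is lower in reaction energy by 3.2 kcal/mol.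

The reaction energies at B3LYP-D3(BJ)/def2-SVP are -1.2 kcal/mol (the trifluoromethyl member) and -3.4 kcal/mol (the cyclobutyl member), so that the cyclobutyl member lies 2.2 kcal/mol lower.

The difference, the cyclobutyl member's reaction energy less the trifluoromethyl member's, is itself a reaction energy: that of a formal exchange, the cyclobutyl member's reaction run forwards and the trifluoromethyl member's run backwards.

The step from B3LYP/def2-SVP to B3LYP-D3(BJ)/def2-SVP changes the reaction energy of the trifluoromethyl member by +0.3 kcal/mol and that of the cyclobutyl member by +1.3 kcal/mol: the difference goes from -3.2 kcal/mol to -2.2 kcal/mol, a change of 1.0 kcal/mol.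

Within the class (164 counted pairs from 66 reactions), the median sizes are 1.1 kcal/mol for the shift of a reaction energy and 0.3 kcal/mol for the change of a difference; in eight pairs out of ten the change stays at 0.7 kcal/mol or less; of 92 pairs with a lower member at B3LYP/def2-SVP, that member is still the lower at B3LYP-D3(BJ)/def2-SVP in 82, the other one in none, and the call is too close in 10; this pair was itself counted.

For a pair of the class that was not counted, the difference at B3LYP/def2-SVP is kept as the estimate at B3LYP-D3(BJ)/def2-SVP, with 0.7 kcal/mol either way covering eight cases out of ten; the ranking is kept in 82 of 92 ranked pairs; single reaction energies are shifted at least twice as much, 1.1 kcal/mol against 0.3 kcal/mol in the median; what is measured is the change of level, not the error of either level.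

Held against that rule, this pair's difference changes by 1.0 kcal/mol, outside the rule's 0.7 kcal/mol; and the cyclobutyl member keeps the lower reaction energy from B3LYP/def2-SVP to B3LYP-D3(BJ)/def2-SVP.

How often such an estimate holds was counted on some computed cases of the class; for further cases it may hold less often.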